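For the step below, how high is the barrier at each level of theory available, and how far does each single-point level stand from the level of the geometry?

On the left of `c1coc([CH2:1][OH:7])n1.COC[CH:6]=[O:3]>>c1coc([CH:1]=[O:7])n1.COC[CH2:6][OH:3]`, C1 bears the hydroxyl oxygen O7 and the hydrogen H1, and it is joined to the ring carbon that lies between oxygen and nitrogen in a five-membered ring; H7 sits on O7. The partner is an aldehyde: C6 carries the double-bonded O3 and is joined to a methylene group that bears a methoxy group. H1 must pass from C1 to C6, and H7 from O7 to O3. So H1-C6 and H7-O3 form, while H1-C1 and O7-H7 break. C1-O7 rises to a double bond, and C6-O3 drops to a single bond. The step drawn here, read from left to right, is an uncatalysed transfer of two hydrogens from an alcohol to a carbonyl group.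

The saddle point and the minima on both sides were optimised at B3LYP-D3(BJ)/def2-SVP in the gas phase, and each other level here is a single point on those geometries. Three questions stand open. How high is the barrier at the geometry's own level? What do the two single-point levels give? How large is the shift at each of them?

For what comes now, unless the sentence names something else, read every energy as electronic energy at B3LYP-D3(BJ)/def2-SVP in the gas phase and every barrier as measured from the separated molecules. The optimisation level yields a barrier that comes to 17.6 kcal/mol above the separated molecules, in electronic energy at B3LYP-D3(BJ)/def2-SVP in the gas phase. The first single-point level yields a barrier that comes to 27.0 kcal/mol above the separated molecules, in electronic energy at M06-2X/def2-TZVP//B3LYP-D3(BJ)/def2-SVP in the gas phase. The second single-point level yields a barrier that comes to 21.0 kcal/mol above the separated molecules, in electronic energy at PBE0-D3(BJ)/def2-TZVP//B3LYP-D3(BJ)/def2-SVP in the gas phase.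

Now the two ends of the step: what separates the products from the reactants? The calculation arrives at a -3.0 kcal/mol reaction energy between the separate, relaxed molecules of the two sides, in electronic energy at B3LYP-D3(BJ)/def2-SVP in the gas phase. The first single-point level assigns the step a -1.3 kcal/mol reaction energy between the separate, relaxed molecules of the two sides, in electronic energy at M06-2X/def2-TZVP//B3LYP-D3(BJ)/def2-SVP in the gas phase. The second assigns it a -2.1 kcal/mol reaction energy between the separate, relaxed molecules of the two sides, in electronic energy at PBE0-D3(BJ)/def2-TZVP//B3LYP-D3(BJ)/def2-SVP in the gas phase.

That leaves the shifts, taken in the same order of levels. Going from B3LYP-D3(BJ)/def2-SVP to M06-2X/def2-TZVP//B3LYP-D3(BJ)/def2-SVP, in electronic energy in the gas phase, raises the barrier, counted from the separated molecules, by 9.4 kcal/mol. Going from B3LYP-D3(BJ)/def2-SVP to PBE0-D3(BJ)/def2-TZVP//B3LYP-D3(BJ)/def2-SVP, in electronic energy in the gas phase, raises the barrier, counted from the separated molecules, by 3.4 kcal/mol.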